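A forecaster working from the drawing alone has two structures, the list of bonds that change, the level of theory and the medium, and no number from any calculation. The step as drawn is `CO[c:7]1[cH:6][cH:2]o[cH:1]1.CCC/[CH:5]=[N:8]/C>>CCC[C@@H:5]1[C@H:1]2O[C@H:2]([CH:6]=[C:7]2OC)[N:8]1C`. As drawn, from left to right, this step is a hetero-Diels-Alder reaction of a diene with a heterodienophile. Partner A is `CO[c:7]1[cH:6][cH:2]o[cH:1]1`, which bears C1, C2, C6 and C7, and partner B is `CCC/[CH:5]=[N:8]/C`, which bears C5 and N8.

Start with the structures. The ring of partner A has five atoms, with its oxygen between C1 and C2. C7 carries the methoxy group and stands next to C1, while C6 stands next to C2. Partner B has a double bond between C5 and N8, with a propyl group on C5 and a methyl group on N8. Two bonds form, C1-C5 and C2-N8, so C5 and N8 span the ring of partner A from C1 across to C2. The drawn product has a double bond between C6 and C7, and the methoxy group stays on C7.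

The forecaster reasoned that partner A would be a reluctant diene. It thought partner B would be a weak dienophile, with nothing on carbon or nitrogen to draw electrons away. The forecaster expected a poor electronic match with neither a Lewis acid nor protonation present, and it expected the cost of bringing two molecules together to add to the barrier.

The forecaster reasoned that the methoxy group on C7 should push electron density most strongly onto the neighbouring end, C1. It expected C1 to be the most nucleophilic end of partner A and C5 to be the electrophilic end of partner B. The forecaster expected C1-C5 to be fairly short at the transition state. It expected C2-N8 to be considerably longer, with the less nucleophilic end of partner A facing the nitrogen. The forecaster thought the nitrogen lone pair should also keep C2-N8 from tightening early. The forecaster reasoned that this kind of addition would gain only a little free energy. It judged that the bonds would be substantially formed at the top of the climb, so it expected the transition state in the middle of the path.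

Now to the calculation. The path has a single stage. The transition state is endo, counted by the propyl group, and its reacting atoms form a ring of six atoms. The optimised saddle point has C1-C5 at 2.02 Å at the transition state; the forecast of 2.15 Å for C1-C5 turned out 0.13 Å too long, which counts as a hit. The same structure has C2-N8 at 2.08 Å; the forecast of 2.50 Å for C2-N8 turned out 0.42 Å too long. The finished ring system has C1-C5 at 1.57 Å at the product end of the path and C2-N8 at 1.48 Å.

Lengths leave open how much bonding has moved. For that question, charges are IAO charges and bond orders are Wiberg bond orders in the IAO basis, at B3LYP-D3(BJ)/def2-SVP. Between the partners, the bond order of C2-N8 at the transition state, 0.41, is smaller than that of C1-C5, 0.51. Inside partner A the saddle point has a bond order of 1.48 for C7-C6 at the transition state, a bond order of 1.18 for C1-C7 and a bond order of 1.28 for C6-C2. Inside partner B it has a bond order of 1.39 for C5-N8. C1-C5 stands at 53% of its change in bond order, and C2-N8 stands at 42% of its change in bond order. The two forming bonds have made 48% of their change in bond order on average; the blind forecast that the transition state would be central holds: the transition state is central.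

Then comes the cost of getting there. Unless the sentence names something else, read every energy as free energy (harmonic, 1 M) at ωB97X-D/def2-TZVP on geometries from B3LYP-D3(BJ)/def2-SVP in the gas phase and every barrier as measured from the separated molecules. Among the frontier orbitals of the separate partners, the gap from the HOMO of partner B to the LUMO of partner A at B3LYP-D3(BJ)/def2-SVP, 7.0 eV, is larger than the gap from the HOMO of partner A to the LUMO of partner B at B3LYP-D3(BJ)/def2-SVP, 5.8 eV. Across the forming bonds, partner A has given up 0.16 e of charge at the transition state, and partner B has taken up 0.16 e of charge at the transition state. Both molecules have to bend to reach this geometry: the electronic distortion energy of partner A at B3LYP-D3(BJ)/def2-SVP in the gas phase, 26.9 kcal/mol, is larger than that of partner B, 18.4 kcal/mol. The 26.9 kcal/mol of electronic energy to distort partner A, the 18.4 kcal/mol of electronic energy to distort partner B and the electronic interaction energy of -21.4 kcal/mol between them add up to the barrier of 23.9 kcal/mol in electronic energy above the separated molecules at B3LYP-D3(BJ)/def2-SVP in the gas phase. Between the two ends of the step stands a 9.4 kcal/mol reaction energy between the separate, relaxed molecules of the two sides, in free energy (harmonic, 1 M) at ωB97X-D/def2-TZVP//B3LYP-D3(BJ)/def2-SVP in the gas phase. At this level the addition costs free energy, so the forecaster's guess of a small gain does not hold. For the climb itself the calculation ends on a barrier that comes to 41.2 kcal/mol above the separated molecules, in free energy (harmonic, 1 M) at ωB97X-D/def2-TZVP//B3LYP-D3(BJ)/def2-SVP in the gas phase. The blind forecast of 32.0 kcal/mol for the barrier in free energy (harmonic, 1 M) above the separated molecules at ωB97X-D/def2-TZVP//B3LYP-D3(BJ)/def2-SVP in the gas phase turned out 9.2 kcal/mol too low.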